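Notes to self, for later. Reactant end of the path, all bonds as drawn: the two partners are `CC[N+:7](=[CH2:8])[O-:3]` and `C[C:5]#[C:2]c1ccco1`. The step as a whole: `CC[N+:7](=[CH2:8])[O-:3].C[C:5]#[C:2]c1ccco1>>CC[N:7]1[CH2:8][C:2](c2ccco2)=[C:5](C)[O:3]1`.

As drawn, from left to right, this step is a 1,3-dipolar cycloaddition of a nitrone to an alkyne.

On the nitrone side, N7 carries the positive formal charge and an ethyl group. It is double-bonded to the methylene carbon C8 and single-bonded to O3, which carries the negative formal charge. On the alkyne side, C2 and C5 are joined by a triple bond; C2 bears the furan ring and C5 bears a methyl group. C8 sits on one partner and C2 on the other; the same goes for O3 and C5.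

Reading across the arrow, two new bonds form, C8-C2 and O3-C5. C8-N7 drops to a single bond. C2-C5 is drawn triple on the left and double on the right. N7 and O3 stay joined, and neither holds a formal charge on the right. The methylene carbon C8 has two hydrogens on both sides of the arrow.

The drawn product has a five-membered ring. Going round that ring: N7, C8, C2, C5, O3. The furan ring stays on C2, the methyl group on C5 and the ethyl group on N7. At the transition state the reacting atoms form a ring of five.

Conventions for these notes: energies are given in electronic energy at B3LYP-D3(BJ)/def2-SVP in the gas phase and a barrier is counted from the complex of the two partners, unless something else is named. One more: charges are IAO charges and bond orders are Wiberg bond orders in the IAO basis.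

Two distances to watch, C8-C2 and O3-C5: the point at 26% of the stretch of the path in which the bonds change has an electronic energy at B3LYP-D3(BJ)/def2-SVP in the gas phase of 13.3 kcal/mol above the complex of the two partners, with 2.45 Å for C8-C2 (bond order 0.14), 2.29 Å for O3-C5 (0.15).

Where does the transition state lie? The transition state comes at 45% of the stretch of the path in which the bonds change.

How far have the bond changes come there? Judged by how far the bond changes have come at the transition state, 31% on average (under 40% early, over 60% late), the transition state is early; the per cent of the stretch says where it lies on the way, which is another measure.

How high does the transition state stand? The saddle point carries a 16.1 kcal/mol barrier in electronic energy above the complex of the two partners at B3LYP-D3(BJ)/def2-SVP in the gas phase, with an 18.0 kcal/mol barrier in electronic energy above the complex of the two partners at ωB97M-V/def2-TZVP//B3LYP-D3(BJ)/def2-SVP in the gas phase beside it.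

Along the path the bonds change in one stage.

Once more C8-C2 and O3-C5, now on the other side of the saddle point: the point at 96% of the stretch of the path in which the bonds change has an electronic energy at B3LYP-D3(BJ)/def2-SVP in the gas phase of 25.3 kcal/mol below the complex of the two partners, with 1.59 Å for C8-C2 (bond order 0.94), 1.47 Å for O3-C5 (0.97).

The path goes on beyond the point at 96% of that stretch: the energy there is still 15.7 kcal/mol above the minimum at the product end of the path. The calculation gives a reaction energy of -41.0 kcal/mol in electronic energy between the minima at the two ends of the path at B3LYP-D3(BJ)/def2-SVP in the gas phase.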